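I look at the groups first. The reaction as drawn for one member is `C[N+:8](=[CH2:4])[CH2-:2].OC[C:1]#[CH:7]>>C[N:8]1[CH2:4][CH:7]=[C:1](CO)[CH2:2]1`. The molecule `[CH2:4]=[N+:8]([CH2-:2])C` is the same in all seven members. Its nitrogen N8 carries a methyl group and two methylene ends, C4 and C2. I see a formal plus on N8 and a formal minus on C2. C4 is double-bonded to N8. The other molecule is a terminal alkyne, here `[CH:7]#[C:1]CO`. C7 is its end carbon and bears a hydrogen. C1 is the inner carbon and bears the group that varies. So the varied group sits directly on a reacting atom.

Now the bonds. C4-C7 forms. C2-C1 forms. C4-N8 drops to a single bond. C7-C1 drops to a double bond. At the transition state the reacting atoms form a ring of five atoms. I commit to that ring for every member. The product here is `C[N:8]1[CH2:4][CH:7]=[C:1](CO)[CH2:2]1`, a five-membered ring with one nitrogen and one carbon-carbon double bond. The group stays on C1.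

Next I sort the seven by the atom that touches C1. Three kinds appear. One member puts an oxygen on C1: the methoxy member, `[CH:7]#[C:1]OC`. Two put a saturated carbon there. The hydroxymethyl member has a methylene carbon with a hydroxyl group on it, and its oxygen stands one atom away from C1. The cyclopropyl member, `[CH:7]#[C:1]C1CC1`, has a carbon of a three-membered ring on C1. Four put a doubly bonded ring carbon there. In the 2-pyridyl member, `[CH:7]#[C:1]c1ccccn1`, the ring nitrogen is bonded to the ring carbon that holds C1. In the 3-pyridyl member, `[CH:7]#[C:1]c1cccnc1`, one carbon stands between them. The 2-thienyl member, `[CH:7]#[C:1]c1cccs1`, has a five-membered ring with sulfur bonded to the ring carbon that holds C1. The 4-fluorophenyl member, `[CH:7]#[C:1]c1ccc(F)cc1`, has a six-membered carbon ring with fluorine on the ring carbon across from the one bonded to C1.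

Before any number, I set down what a forecaster would make of these drawings. The forecaster reasoned that the barrier would depend on how far the group on C1 would lower the empty orbital of the alkyne. It thought that withdrawing, conjugating groups would give the lowest barriers and that saturated or donating groups would give the highest. The forecaster expected that the 2-pyridyl member would have the lowest barrier of all. Its ring nitrogen should pull density from C1. The 3-pyridyl member should come next with its nitrogen farther from the alkyne. The 4-fluorophenyl member was expected to follow with mild withdrawal from the fluorine. The 2-thienyl member should stand a little above that with its ring donating into the alkyne. The hydroxymethyl member would come after it with slight help from its oxygen. The cyclopropyl member should be higher again as a weak donor. The forecaster expected that the methoxy member would have the highest barrier with its oxygen donating strongly.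

Now the calculation. Here the level is ωB97M-V/def2-TZVP//B3LYP-D3(BJ)/def2-SVP in the gas phase, energies are told in electronic energy and a barrier is measured from the separated molecules, save where something else is named. As for the sequence of the barriers, the blind forecast that the barriers would rise in the order the 2-pyridyl member, the 3-pyridyl member, the 4-fluorophenyl member, the 2-thienyl member, the hydroxymethyl member, the cyclopropyl member and the methoxy member does not hold: in rising order of the barrier in electronic energy above the separated molecules at ωB97M-V/def2-TZVP//B3LYP-D3(BJ)/def2-SVP in the gas phase: the 2-pyridyl member, -2.4 kcal/mol, and the hydroxymethyl member, -2.4 kcal/mol, about the same; the 3-pyridyl member, -1.1 kcal/mol, and the methoxy member, -0.7 kcal/mol, and the 2-thienyl member, -0.2 kcal/mol, and the 4-fluorophenyl member, -0.2 kcal/mol, about the same; the cyclopropyl member, 1.0 kcal/mol. Across the series I note a range of 3.4 kcal/mol between the lowest and the highest value of the barrier in electronic energy above the separated molecules at ωB97M-V/def2-TZVP//B3LYP-D3(BJ)/def2-SVP in the gas phase in the series.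

Now the reaction energies, kind by kind. Oxygen on C1 comes with a reaction energy for the methoxy member of -97.9 kcal/mol in electronic energy between the separate, relaxed molecules of the two sides at ωB97M-V/def2-TZVP//B3LYP-D3(BJ)/def2-SVP in the gas phase. For the saturated carbons I note a reaction energy for the hydroxymethyl member of -88.8 kcal/mol in electronic energy between the separate, relaxed molecules of the two sides at ωB97M-V/def2-TZVP//B3LYP-D3(BJ)/def2-SVP in the gas phase. Beside it stands a reaction energy for the cyclopropyl member of -86.5 kcal/mol in electronic energy between the separate, relaxed molecules of the two sides at ωB97M-V/def2-TZVP//B3LYP-D3(BJ)/def2-SVP in the gas phase. Among the rings I begin with a reaction energy for the 2-pyridyl member of -90.7 kcal/mol in electronic energy between the separate, relaxed molecules of the two sides at ωB97M-V/def2-TZVP//B3LYP-D3(BJ)/def2-SVP in the gas phase. Next comes a reaction energy for the 3-pyridyl member of -87.7 kcal/mol in electronic energy between the separate, relaxed molecules of the two sides at ωB97M-V/def2-TZVP//B3LYP-D3(BJ)/def2-SVP in the gas phase. I add a reaction energy for the 2-thienyl member of -88.6 kcal/mol in electronic energy between the separate, relaxed molecules of the two sides at ωB97M-V/def2-TZVP//B3LYP-D3(BJ)/def2-SVP in the gas phase. The fluorine ring has a reaction energy for the 4-fluorophenyl member of -87.3 kcal/mol in electronic energy between the separate, relaxed molecules of the two sides at ωB97M-V/def2-TZVP//B3LYP-D3(BJ)/def2-SVP in the gas phase.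

Does the reaction energy go along with the barrier here?

Among the seven members, in ten of the twelve pairs that differ in both, the lower barrier in electronic energy above the separated molecules at ωB97M-V/def2-TZVP//B3LYP-D3(BJ)/def2-SVP in the gas phase goes with the lower reaction energy between the separate, relaxed molecules of the two sides, in the other two with the higher; in two further pairs the barrier differs though the reaction energy does not.

Next I turn to the transition state itself. The charges are IAO charges and the bond orders are of Wiberg's kind, in the IAO basis, at B3LYP-D3(BJ)/def2-SVP. The transition state is early in all seven members. I take the two new bonds kind by kind. With oxygen on C1, C4-C7 at the transition state of the methoxy member, 2.78 Å, is longer than C2-C1, 2.49 Å. At the transition state of the methoxy member, C2-C1 and C4-C7 are about equally far along. With a saturated carbon on C1, C4-C7 at the transition state of the hydroxymethyl member, 2.56 Å, and C2-C1, 2.57 Å, are about the same, and C4-C7 at the transition state of the cyclopropyl member, 2.52 Å, and C2-C1, 2.53 Å, are about the same. C4-C7 and C2-C1 are about equally far along at the transition state of the hydroxymethyl member, and at the transition state of the cyclopropyl member, C4-C7 and C2-C1 are about equally far along. Among the rings, C2-C1 at the transition state of the 2-pyridyl member, 2.69 Å, is longer than C4-C7, 2.43 Å, and C2-C1 at the transition state of the 3-pyridyl member, 2.67 Å, is longer than C4-C7, 2.47 Å. For the other two rings, C4-C7 at the transition state of the 2-thienyl member, 2.45 Å, is shorter than C2-C1, 2.66 Å, and C4-C7 at the transition state of the 4-fluorophenyl member, 2.46 Å, is shorter than C2-C1, 2.64 Å.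

Does the C4-C7 distance at the transition state go along with the barrier?

Among the seven members, in seven of the twelve pairs that differ in both, the lower barrier in electronic energy above the separated molecules at ωB97M-V/def2-TZVP//B3LYP-D3(BJ)/def2-SVP in the gas phase goes with the shorter C4-C7 distance at the transition state, in the other five with the longer: the two do not go one way together; in two further pairs the barrier differs though that distance does not.

Now the charge on C1, the atom that bears the group. In rising order of the charge on C1 at the transition state: the hydroxymethyl member, -0.09 e, and the 2-thienyl member, -0.08 e, and the 2-pyridyl member, -0.07 e, and the 3-pyridyl member, -0.07 e, and the 4-fluorophenyl member, -0.07 e, and the cyclopropyl member, -0.07 e, about the same; the methoxy member, 0.12 e. I read the charge on C7 next. I find a charge of -0.37 e on C7 at the transition state of the methoxy member, a charge of -0.26 e on C7 at the transition state of the hydroxymethyl member and a charge of -0.27 e on C7 at the transition state of the cyclopropyl member. Beside these stand a charge of -0.22 e on C7 at the transition state of the 2-pyridyl member, a charge of -0.23 e on C7 at the transition state of the 3-pyridyl member and a charge of -0.23 e on C7 at the transition state of the 2-thienyl member. To these I add a charge of -0.24 e on C7 at the transition state of the 4-fluorophenyl member.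

Does the charge on C7 go along with the barrier?

Among the seven members, in six of the nine pairs that differ in both, the lower barrier in electronic energy above the separated molecules at ωB97M-V/def2-TZVP//B3LYP-D3(BJ)/def2-SVP in the gas phase goes with the less negative charge on C7 at the transition state, in the other three with the more negative: the two do not go one way together; in five further pairs the barrier differs though that charge does not.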